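`Br[C:4]([CH:7]=[CH2:5])=[CH2:3].c1coc([CH:2]=[S:9])n1`

On the structures as drawn, a bromine atom sits on C4, next to the methylene end C3, and an oxazole ring sits on the thiocarbonyl carbon C2: `Br[C:4]([CH:7]=[CH2:5])=[CH2:3].c1coc([CH:2]=[S:9])n1>>Br[C:4]1=[CH:7][CH2:5][C@H:2](c2ncco2)[S:9][CH2:3]1`.

As drawn, from left to right, this step is a hetero-Diels-Alder reaction of a diene with a thiocarbonyl compound.

The diene is `[CH2:5]=[CH:7][C:4](=[CH2:3])Br`, a chain of four carbons with C3 and C5 as its methylene ends, C4 and C7 as its inner carbons, and double bonds at C4-C3 and C5-C7. Its partner is `[S:9]=[CH:2]c1ncco1`, in which C2 carries one hydrogen and the oxazole ring and is joined by a double bond to the sulfur atom S9. The product is `Br[C:4]1=[CH:7][CH2:5][C@H:2](c2ncco2)[S:9][CH2:3]1`, a single molecule with a six-membered ring of five carbons and one sulfur. Two bonds are new on this side: C5-C2 forms between a methylene end of the diene and the thiocarbonyl carbon, and C3-S9 forms between sulfur and the methylene end attached to the bromine-bearing carbon. C2-S9 drops to a single bond, C4-C3 drops to a single bond, C5-C7 drops to a single bond, and C7-C4 rises to a double bond. Of the four atoms that take new bonds, C2 alone bears a ring substituent. C2 is a stereocentre in the product, drawn with one configuration.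

A reaction energy here is the product side's energy less the reactant side's, taken between the separate, relaxed molecules of the two sides; in this class two molecules become one; the level is B3LYP-D3(BJ)/def2-SVP in the gas phase, for geometries and harmonic frequencies too; each species counts as an ideal gas at 1 atm, 298.15 K; what is called the entropy term is minus the temperature times the change of entropy: plus where entropy is lost, minus where it is gained. This step's reaction energy: -40.9 kcal/mol in electronic energy, -23.3 kcal/mol in free energy; the correction is +17.6 kcal/mol. The entropy term alone comes to +14.2 kcal/mol: the product is one molecule where two moved and turned freely, and that motion is now vibration; zero-point energy and thermal enthalpy make up the other +3.4 kcal/mol of the correction. For the 30,148 computed steps of whatever class in which two molecules become one, the largest with 28 non-hydrogen atoms, the median of the corrections is +18.1 kcal/mol and four in five fall between +16.0 kcal/mol and +19.8 kcal/mol; without a class to go by, the rule by the count of molecules gives the estimate: the electronic reaction energy plus 18.1 kcal/mol, with a margin of 2.1 kcal/mol. That count is mostly of cycloadditions, though, and a whole class of any kind can lie outside its margin, often at about 15 kcal/mol. For the 160 steps counted in this class alone the correction has a median of +17.9 kcal/mol and spans +16.9 kcal/mol to +18.9 kcal/mol in four cases of five; this step's own correction lies inside that range. With the class known, add 17.9 kcal/mol to a further step's electronic reaction energy to get the one in free energy, with a margin of 1.0 kcal/mol, that range's farthest reach from its median, which covers at least four in five of the counted steps; the margins told here describe the correction's spread, not the reaction energy's accuracy. Here the rule by the count of molecules yields -22.8 kcal/mol and the calculation -23.3 kcal/mol: a gap of 0.5 kcal/mol, inside that rule's margin of 2.1 kcal/mol. The class's rule on this step: -40.9 kcal/mol plus 17.9 kcal/mol gives -23.0 kcal/mol, which lies 0.3 kcal/mol from the computed -23.3 kcal/mol, inside the class's margin of 1.0 kcal/mol; of the two the class's rule lands nearer.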